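Exam question: follow the step `C/[N:2]=[N+:3](\C)[N-:4]c1ccccc1.C[C:5]#[CH:8]>>C[N:2]1[N:3](C)[N:4](c2ccccc2)[CH:8]=[C:5]1C` from its reactant end to its product end.

The bonds to be made are N2-C5 and N4-C8, and neither of them exists in the reactants. Each new bond joins a nitrogen to a carbon. None of the drawn bonds breaks outright: N2-N3 drops to a single bond, and C5-C8, drawn triple in the alkyne, is drawn double in the ring. The azimine `C/[N:2]=[N+:3](\C)[N-:4]c1ccccc1` is a chain of three nitrogens. N2 carries a methyl group and is drawn double to N3; N3 carries a second methyl group and the formal positive charge; N4 carries the phenyl group and the formal negative charge. The alkyne `[CH:8]#[C:5]C` has a methyl group on C5 and a hydrogen on C8. So the two ends of the chain, N2 and N4, take up the two alkyne carbons: N2 goes to C5 and N4 goes to C8. N3 stays bonded to both N2 and N4, so the new ring holds the whole chain. The product `CC1=CN(c2ccccc2)N(C)N1C` holds a ring of five atoms, three nitrogens and two carbons, and every substituent stays on the atom that carried it.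

The step drawn here, read from left to right, is a 1,3-dipolar cycloaddition of an azimine to an alkyne.

The two new bonds are the ones to watch. Bond orders are Wiberg bond orders in the IAO basis. The level is B3LYP-D3(BJ)/def2-SVP in the gas phase and the energies are given in electronic energy, unless something else is named; a barrier is counted from the complex of the two partners.

Begin with the distances from N2 to C5 and from N4 to C8. 2% into the stretch of the path in which the bonds change, the electronic energy at B3LYP-D3(BJ)/def2-SVP in the gas phase stands at 10.5 kcal/mol above the complex of the two partners; N2-C5 is 2.71 Å long (bond order 0.05), N4-C8 is 2.55 Å long (0.06).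

Where does the transition state lie? The transition state comes at 44% of the stretch of the path in which the bonds change. Judged by how far the bond changes have come, the transition state is early.

What are N2-C5 and N4-C8 like at that saddle point? 44% into the stretch of the path in which the bonds change, the electronic energy at B3LYP-D3(BJ)/def2-SVP in the gas phase stands at 19.3 kcal/mol above the complex of the two partners; N2-C5 is 2.21 Å long (bond order 0.31), N4-C8 is 2.12 Å long (0.34).

How high is the barrier? The calculation gives a 19.3 kcal/mol barrier in electronic energy above the complex of the two partners at B3LYP-D3(BJ)/def2-SVP in the gas phase. Beside it stands a 22.7 kcal/mol barrier in electronic energy above the complex of the two partners at ωB97M-V/def2-TZVP//B3LYP-D3(BJ)/def2-SVP in the gas phase. The path runs in one stage.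

Now return to N2-C5 and N4-C8 on the product side of the transition state. 96% into the stretch of the path in which the bonds change, the electronic energy at B3LYP-D3(BJ)/def2-SVP in the gas phase stands at 28.8 kcal/mol below the complex of the two partners; N2-C5 is 1.56 Å long (bond order 0.97), N4-C8 is 1.55 Å long (0.97). The point at 96% of that stretch is not the path's end: its energy stands 21.3 kcal/mol above the minimum at the product end of the path. The step as a whole has a reaction energy of -50.1 kcal/mol in electronic energy between the minima at the two ends of the path at B3LYP-D3(BJ)/def2-SVP in the gas phase.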